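Start with what is on the board: `C=CO[CH:5]=[O:8].[H][H]>>C=CO[CH2:5][OH:8]`. What comes to mind first? The forecaster pictured a hydrogen molecule adding straight across the carbonyl double bond of a formate ester, in one motion over four centres. Partner A is `[H][H]`, which bears Ha and Hb, and partner B is `C=CO[CH:5]=[O:8]`, which bears C5 and O8. You can read the bookkeeping off the drawing yourself: C5-Hb and O8-Ha form, Ha-Hb breaks, and C5-O8 drops to a single bond. C5 also bears a second oxygen, and that oxygen carries the vinyl group.

How high should the barrier stand? The forecaster reasoned that the hydrogen molecule would have no low-lying orbitals to accept electrons. It also reasoned that the alkoxy oxygen on C5 would donate its lone pair into the carbonyl, and that the pi bond would be harder to disrupt than in an aldehyde. The forecaster concluded that both points would push the barrier up. And where on the path should the saddle point lie? The forecaster judged that the driving force would be mild, and that the transition state would therefore stand late. It expected Ha-Hb to be stretched and O8-Ha to be already short.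

Now to the calculation: what follows is electronic energy at ωB97M-V/def2-TZVP on geometries from B3LYP-D3(BJ)/def2-SVP in the gas phase wherever nothing else is named, with each barrier counted from the complex of the two partners. How high is the climb, then? The path has a single stage, and the calculation gives a 72.3 kcal/mol barrier in electronic energy above the complex of the two partners at ωB97M-V/def2-TZVP//B3LYP-D3(BJ)/def2-SVP in the gas phase. The blind forecast of 84.0 kcal/mol for the barrier in electronic energy above the complex of the two partners at ωB97M-V/def2-TZVP//B3LYP-D3(BJ)/def2-SVP in the gas phase lies 11.7 kcal/mol over the calculated value. The same path carries a reaction energy in electronic energy between the minima at the two ends of the path at ωB97M-V/def2-TZVP//B3LYP-D3(BJ)/def2-SVP in the gas phase that comes to -12.0 kcal/mol.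

Next, the geometry, and you begin with the bond that breaks. The two hydrogens start from an Ha-Hb distance of 0.76 Å at the reactant end of the path, and the optimised saddle point has an Ha-Hb distance of 1.06 Å at the transition state. The forecast of 1.15 Å for Ha-Hb is 0.09 Å longer than the calculated value and counts as a hit. On the oxygen side, the end of the path has an O8-Ha distance of 0.97 Å at the product end of the path, and the saddle point stands at an O8-Ha distance of 1.30 Å at the transition state. The forecast of 1.30 Å for O8-Ha is exactly the calculated value and counts as a hit. On the carbon side, the saddle point shows a C5-Hb distance of 1.57 Å, next to a C5-Hb distance of 1.11 Å at the product end of the path.

Distances are one view of the saddle point; what do the electrons say? You need one convention here: by bond order is meant the Wiberg bond order in the IAO basis, by charge the IAO charge, at B3LYP-D3(BJ)/def2-SVP. For the two new bonds, the bond order of O8-Ha at the transition state, 0.28, is smaller than that of C5-Hb, 0.35. The other two changing bonds show an Ha-Hb bond order of 0.29 at the transition state and a C5-O8 bond order of 1.23.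

Which way does charge move? Partner A has given up 0.16 e of charge at the transition state, and partner B has taken up 0.16 e of charge at the transition state. Atom by atom, you find Hb with a charge of -0.02 e at the reactant end of the path, and then Hb with a charge of -0.16 e at the transition state. Its companion shows Ha with a charge of 0.01 e at the reactant end of the path, and then Ha with a charge of 0.33 e at the transition state. On the carbonyl oxygen there is O8 with a charge of -0.38 e at the reactant end of the path, and then O8 with a charge of -0.58 e at the transition state. The carbonyl carbon has C5 with a charge of 0.41 e at the reactant end of the path, and then C5 with a charge of 0.39 e at the transition state.

How far has each bond come by the top of the climb? For the bond that breaks, Ha-Hb has made 71% of its change in bond order. For the new bonds, C5-Hb has made 38% of its change in bond order, and O8-Ha has made 32% of its change in bond order. On average the three forming and breaking bonds stand at 47% of their change in bond order. The blind forecast that the transition state would be late does not hold: the saddle point is central.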